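`C1CCC(/[CH:6]=[CH:3]/[CH2:8][SiH3:1])C1>>C1CCC([C@@H:6]([SiH3:1])[CH:3]=[CH2:8])C1`

`FC(F)(F)c1ccc(/[CH:6]=[CH:3]/[CH2:8][SiH3:1])cc1>>FC(F)(F)c1ccc([C@@H:6]([CH:3]=[CH2:8])[SiH3:1])cc1`

The two reactions drawn here belong to one class: read from left to right, each is a 1,3-silyl shift of an allylsilane.

In both reactions the same three-carbon unit carries the same silyl group: Si1, bearing three hydrogens, is bonded to the methylene carbon C8, C8 is bonded to C3, and C3 is joined by a double bond to C6. In both, the Si1-C6 bond forms and the Si1-C8 bond breaks, and silicon passes from one end of the unit to the other. In the same step C8-C3 rises to a double bond and C3-C6 drops to a single bond. The one group that is changed stands directly on C6, an atom that gains a bond. In the cyclopentyl member, C6 carries a saturated five-membered carbon ring, attached through one ring carbon. In the 4-(trifluoromethyl)phenyl member, C6 carries a benzene ring, attached through one ring carbon, with a trifluoromethyl group on the ring carbon para to that attachment. In each product, C6 is bonded to Si1, C3, one hydrogen and the changed group. C6 is a stereocentre there, drawn in one configuration. C3 and C8 make up a terminal vinyl group, with C8 as its methylene end.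

The zero of both barriers is the reactant at its lowest located minimum; all barriers here are electronic energies from one level, B3LYP-D3(BJ)/def2-SVP; each structure is the one optimised in the gas phase, and the solvent model is laid on it by a single point; gaps of 1.0 kcal/mol or less are left uncalled.

In the gas phase the barrier is 51.0 kcal/mol for the cyclopentyl member and 47.5 kcal/mol for the 4-(trifluoromethyl)phenyl member; the gap is 3.5 kcal/mol, and the lower barrier is the 4-(trifluoromethyl)phenyl member's.

The barriers in a conductor-like polarizable continuum model of toluene are 50.6 kcal/mol for the cyclopentyl member and 46.9 kcal/mol for the 4-(trifluoromethyl)phenyl member, a gap of 3.7 kcal/mol with the 4-(trifluoromethyl)phenyl member as the lower.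

The cyclopentyl member's barrier moves by -0.4 kcal/mol from the gas phase to the conductor-like model of toluene, the 4-(trifluoromethyl)phenyl member's by -0.6 kcal/mol; with its sign, as the 4-(trifluoromethyl)phenyl member's barrier less the cyclopentyl member's, the gap reads -3.5 kcal/mol and then -3.7 kcal/mol: a move of 0.2 kcal/mol.

With 245 pairs of 186 reactions of this class counted, a gap moves by 0.2 kcal/mol in the median where a barrier moves by 0.6 kcal/mol (sizes alone), and by 0.5 kcal/mol or less in eight pairs of ten; 158 of the pairs have a gap that is called in the gas phase: in the conductor-like model of toluene the order is kept in 154 of these, turned round in none and too close to call in 4; this pair is one of those counted.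

For a further pair of this class, take the gap in the gas phase as the estimate of the gap in the conductor-like model of toluene, usually to within 0.5 kcal/mol; a barrier by itself moves by 0.6 kcal/mol in the median, at least twice as far as a gap (0.2 kcal/mol); how true the continuum model is lies outside these numbers.

The gap of this pair moves by 0.2 kcal/mol, which lies within the 0.5 kcal/mol of eight in ten; the pair's order holds: the 4-(trifluoromethyl)phenyl member has the lower barrier in the gas phase and in the conductor-like model of toluene.

How often such an estimate holds was counted on some computed cases of the class; for further cases it may hold less often.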